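`C/[N:3]=[CH:4]/[C:8](C(F)F)=[N+:5]=[N-:6]`

A methyl group sits on N3, one hydrogen on C4 and a difluoromethyl group on C8 in the reaction as drawn: `C/[N:3]=[CH:4]/[C:8](C(F)F)=[N+:5]=[N-:6]>>C[n:3]1[cH:4][c:8](C(F)F)[n:5][n:6]1`. As drawn, from left to right, this step is a ring closure of an alpha-diazoimine to a 1,2,3-triazole. The reactant is one open-chain molecule that holds an imine and a diazo group. The product is one neutral molecule, a triazole: a five-membered ring of two carbon and three nitrogen atoms. The imine unit of the reactant is the pair N3 and C4, joined by a double bond. Its diazo group is the chain of C8, N5 and N6, with a formal positive charge on N5 and a formal negative charge on N6. The one new bond on the product side is N3-N6, between the imine nitrogen and the end nitrogen of the diazo group, and it closes the ring. No bond of the reactant is gone. Written with alternating single and double bonds, the ring of the product shows three further changes. N3-C4 drops to a single bond. C4-C8 rises to a double bond. C8-N5 drops to a single bond. The product side carries no formal charges. The two reaction energies told here are taken between the minima at the two ends of the path, as the product side's energy less the reactant side's; geometries, harmonic frequencies and energies are all computed at B3LYP-D3(BJ)/def2-SVP in the gas phase; the class is one in which one molecule becomes another. The correction of this step is +2.2 kcal/mol: its reaction energy is -24.0 kcal/mol in electronic energy and -21.8 kcal/mol with zero-point energy. Every vibration keeps some energy even at absolute zero, its zero-point energy; no molecule is gained or lost here, so the correction reflects stiffer or softer vibrations, not more or fewer of them. Whatever the class, over 550 computed steps in which one molecule becomes another, the largest with 23 non-hydrogen atoms, the median correction is +0.3 kcal/mol, four in five from -1.0 kcal/mol to +2.1 kcal/mol; without a class to go by, the estimate is the electronic reaction energy itself, give or take 1.8 kcal/mol. Among 38 counted steps of this class the median correction is +2.0 kcal/mol; +2.0 kcal/mol to +2.2 kcal/mol holds four in five; this step's own correction lies at the upper end of that range. To estimate the reaction energy with zero-point energy of a further step of this class, add 2.0 kcal/mol to its electronic reaction energy and allow 0.2 kcal/mol, that range's farthest reach from its median; both margins are on the correction between the two kinds of energy, neither on the level's own error. Here the rule by the count of molecules leaves -24.0 kcal/mol as it stands, and the calculation gives -21.8 kcal/mol: a gap of 2.2 kcal/mol, outside that rule's margin of 1.8 kcal/mol. By the class's rule the estimate is -24.0 kcal/mol plus 2.0 kcal/mol, or -22.0 kcal/mol: a gap of 0.2 kcal/mol to the computed -21.8 kcal/mol, inside that rule's margin of 0.2 kcal/mol; on this step the class's rule is the closer of the two.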